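The bonds to be made and broken are read from the labelled reaction `N#CC[N:1]=[N+:9]=[N-:7].CN(C)C(=O)[CH:4]=[CH2:8]>>CN(C)C(=O)[C@@H:4]1[N:7]=[N:9][N:1](CC#N)[CH2:8]1`. The step drawn here, read from left to right, is a 1,3-dipolar cycloaddition of an azide to an alkene. The azide is `N#CC[N:1]=[N+:9]=[N-:7]`: a chain of three nitrogens, N1, N9 and N7, in which N1 carries a methylene group that ends in a cyano group. As drawn, N9 bears the formal positive charge and N7 the formal negative charge, and N1-N9 and N9-N7 are both double bonds. The alkene is `[CH2:8]=[CH:4]C(=O)N(C)C`, an amide of acrylic acid: C4 is the substituted carbon, bearing one hydrogen and the carbonyl carbon of a dimethylamide group, and C8 is the unsubstituted methylene end. Two new bonds are needed, and each joins an end of the azide chain to an end of the alkene. N1-C8 forms between the nitrogen that carries the cyanomethyl group and the methylene end. N7-C4 forms between the terminal nitrogen and the carbon that carries the amide. No bond breaks as drawn. N1-N9 drops to a single bond and C8-C4 drops to a single bond, while N9-N7 is drawn double on both sides of the arrow. The cyano group, the carbonyl group and the two methyl groups on the amide nitrogen stand outside the bonds that change. The product `CN(C)C(=O)[C@H:4]1[CH2:8][N:1](CC#N)[N:9]=[N:7]1` holds a new five-membered ring of N1, N9, N7, C4 and C8, and its nitrogens carry no formal charge: N1 now bears the cyanomethyl group and C8, while C4 bears the amide, a hydrogen and N7 and is a stereocentre drawn in one configuration. Gas phase, electronic energies, barriers from the separated molecules; the geometries come from B3LYP-D3(BJ)/def2-SVP. Between B3LYP/def2-SVP and B3LYP-D3(BJ)/def2-SVP this step's barrier moves by -7.4 kcal/mol: from 14.9 kcal/mol to 7.5 kcal/mol. In its class, 443 steps computed alike, the same change comes to -7.8 kcal/mol in the median and to between -9.4 kcal/mol and -6.3 kcal/mol in eight of ten: this step lies inside that span. The barrier at B3LYP/def2-SVP with the class's median added came within 1.6 kcal/mol of the barrier at B3LYP-D3(BJ)/def2-SVP in eight of ten or more of these steps: allow for as much on a next step of the class. On this step itself 14.9 kcal/mol with the median added gives 7.1 kcal/mol, 0.4 kcal/mol from the 7.5 kcal/mol at B3LYP-D3(BJ)/def2-SVP: within that allowance.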